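Which bonds have to be made and broken when the two molecules of this step react: `C1CC1[c:9]1[n:10][n:6][cH:5][n:1][n:11]1.[CH:4]#[CH:3]>>C1CC1[C@@:9]12[N:10]=[N:6][C@@H:5]([N:1]=[N:11]1)[CH:4]=[CH:3]2`?

The step drawn here, read from left to right, is a Diels-Alder reaction of an azine with an alkyne.

Two bonds have to be made: C5-C4 and C9-C3. No bond has to be broken outright; the remaining changes are changes of bond order. The two molecules on the left become the one molecule on the right, and every atom of both is still there.

The azine `[cH:5]1[n:6][n:10][c:9](C2CC2)[n:11][n:1]1` is a six-membered ring of four nitrogen atoms and two carbon atoms. Its nitrogens stand in two adjacent pairs, N1 with N11 and N6 with N10, and its carbons C5 and C9 stand opposite each other in the ring. C9 carries a cyclopropyl group, and C5 carries a hydrogen. The alkyne `[CH:4]#[CH:3]` is acetylene, with C4 and C3 joined by a triple bond and one hydrogen on each.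

In the product `[CH:4]1=[CH:3][C@:9]2(C3CC3)[N:10]=[N:6][C@H:5]1[N:1]=[N:11]2`, C5 and C9 are bridgeheads linked by three bridges of two atoms each, one from the alkyne carbons and two from the nitrogen pairs. C5-N1, C5-N6, N11-C9 and N10-C9 each drops to a single bond. N1-N11 and N6-N10 each rises to a double bond. C4-C3 is triple in the alkyne and double in the product.

The level is B3LYP-D3(BJ)/def2-SVP in the gas phase, for geometries and harmonic frequencies too; the class is one in which two molecules become one; both reaction energies are differences between the separate, relaxed molecules of the two sides, product side less reactant side; free energies are for ideal gases at 298.15 K, each species at 1 atm; the entropy term of a correction is minus that temperature times the change of entropy, so a loss of entropy gives it a plus sign.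

The electronic reaction energy of this step, -38.8 kcal/mol, becomes -23.7 kcal/mol in free energy: the correction amounts to +15.1 kcal/mol.

The entropy term alone comes to +12.9 kcal/mol: the product is one molecule where two moved and turned freely, and that motion is now vibration; beside the entropy term stands +2.2 kcal/mol of zero-point energy and thermal enthalpy.

Over all 30,148 computed steps in which two molecules become one, whatever their class, none larger than 28 non-hydrogen atoms, the corrections centre on a median of +18.1 kcal/mol, with four in five between +16.0 kcal/mol and +19.8 kcal/mol; a step of an unknown class can go by the rule by the count of molecules: add 18.1 kcal/mol to its electronic reaction energy, with a margin of 2.1 kcal/mol. That margin comes from the classes counted, most of them cycloadditions, and does not hold for every class: many steps that join two molecules add only about 15 kcal/mol.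

In this one class 182 steps are counted: median correction +17.7 kcal/mol, four fifths of them between +15.7 kcal/mol and +19.3 kcal/mol; the step told here stands under that range.

The class's rule gives a further step's reaction energy in free energy as its electronic reaction energy plus 17.7 kcal/mol, and its margin is 2.0 kcal/mol, that range's farthest reach from its median, which covers at least four in five of the counted steps; the two margins come from how far the corrections scatter; the error of the level itself is in neither.

On this step, by the count of molecules alone, -38.8 kcal/mol plus 18.1 kcal/mol gives -20.7 kcal/mol, which lies 3.0 kcal/mol from the computed -23.7 kcal/mol: outside the count's margin of 2.1 kcal/mol.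

The class's rule on this step: -38.8 kcal/mol plus 17.7 kcal/mol gives -21.1 kcal/mol, which lies 2.6 kcal/mol from the computed -23.7 kcal/mol, outside the class's margin of 2.0 kcal/mol; of the two the class's rule lands nearer.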